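A: The drawn step is `C[C:1](C)=[CH:4][NH:2][CH:5]=O>>[H]/[N:2]=[CH:4]/[C:1](C)(C)[CH:5]=O`. On the left, C1 carries two methyl groups and is double-bonded to C4. C4 bears one hydrogen and N2. N2 bears one hydrogen and the formyl group, whose carbon is C5.

B: And on the right?

A: C1 now carries both methyl groups, C4 and the formyl group, so it has become a quaternary carbon. C4 keeps its hydrogen and is double-bonded to N2, and N2 keeps its hydrogen too.

B: Does C5 itself alter as drawn?

A: C5 stays a formyl carbon on both sides, with its oxygen and its hydrogen. Only its neighbour is new.

B: So which bonds change?

A: C1-C5 forms and N2-C5 breaks. N2-C4 rises to a double bond, and C1-C4 drops to a single bond. The formyl group moves from N2 to C1, and C4 stands between those two atoms. N2, C4, C1 and C5 form a ring of four atoms at the transition state.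

B: What would someone reason from those structures alone, with no calculation at hand?

A: The forecaster argued that conjugation with nitrogen would strengthen N2-C5 and make that bond costly to break. It expected the product to lie above the reactant, and it concluded that the transition state would be late. The forecaster reasoned that the migrating carbon would have to loosen from nitrogen first, and that the tertiary carbon C1 would approach reluctantly. N2-C5 should therefore change before C1-C5.

B: And the shape of the path, and its height?

A: The forecaster expected a single smooth stage without an intermediate. It reasoned that a four-membered ring and a new quaternary carbon would add to the cost of losing that conjugation. It guessed a figure for the barrier from these costs.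

B: Now the calculation. In what terms do we read it?

A: The level is B3LYP-D3(BJ)/def2-SVP in the gas phase and the energies are given in electronic energy, unless something else is named; a barrier is counted from the minimum at the reactant end of the path. In addition, by bond order is meant the Wiberg bond order in the IAO basis.

B: Which atoms do I watch along the path?

A: Watch C5, the atom that C1-C5 and N2-C5 share. Take a point on the way up and look at those two bonds. In the calculation, at 25% of the stretch of the path in which the bonds change the electronic energy at B3LYP-D3(BJ)/def2-SVP in the gas phase is 51.5 kcal/mol above the minimum at the reactant end of the path, with C1-C5 at 2.40 Å (bond order 0.09), N2-C5 at 1.46 Å (0.96).

B: And the top of the climb, how high is it?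

A: The transition state gives a barrier in electronic energy above the minimum at the reactant end of the path at B3LYP-D3(BJ)/def2-SVP in the gas phase that comes to 67.3 kcal/mol. Alongside it stands a barrier in electronic energy above the minimum at the reactant end of the path at ωB97M-V/def2-TZVP//B3LYP-D3(BJ)/def2-SVP in the gas phase that comes to 68.4 kcal/mol.

B: How does that compare with the figure drawn from the structures?

A: For the height, the blind forecast of 42.0 kcal/mol for the barrier in electronic energy above the minimum at the reactant end of the path at B3LYP-D3(BJ)/def2-SVP in the gas phase lies 25.3 kcal/mol under the calculated value.

B: Where on the path does the saddle point sit?

A: The transition state lies at 50% of the stretch of the path in which the bonds change. The blind forecast that the transition state would be late does not hold: judged by how far the bond changes have come, the transition state is central.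

B: Do C1-C5 and N2-C5 change together or one after the other?

A: C1-C5 reaches half of its change at 52% of the stretch of the path in which the bonds change, and N2-C5 reaches half of its change at 57% of that stretch. On their sequence, the blind forecast that N2-C5 would change before C1-C5 along the path does not hold: along the path C1-C5 and N2-C5 change together.

B: Is there more than one stage along the way?

A: The forecast that the path would run in one stage holds: along the path the bonds change in one stage.

B: What do the two bonds at C5 look like at the far side of that stretch?

A: Back to the same two distances. The calculation finds that at 100% of the stretch of the path in which the bonds change the electronic energy at B3LYP-D3(BJ)/def2-SVP in the gas phase is 28.3 kcal/mol above the minimum at the reactant end of the path, with C1-C5 at 1.59 Å (bond order 0.90), N2-C5 at 2.27 Å (0.08). The point at 100% of that stretch is not the path's end: its energy stands 12.9 kcal/mol above the minimum at the product end of the path. The calculation gives a reaction energy in electronic energy between the minima at the two ends of the path at B3LYP-D3(BJ)/def2-SVP in the gas phase that comes to 15.4 kcal/mol.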